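`[H]/N=[C:8](C(C)(C)O)\[N+:2](=[CH:4]\C)[CH2-:6]`

Two bonds are at stake, C6-C8 and C8-N2, in `[H]/N=[C:8](C(C)(C)O)\[N+:2](=[CH:4]\C)[CH2-:6]>>[H]/N=[C:8](/C(C)(C)O)[CH2:6]/[N:2]=[CH:4]\C`. A carbon-carbon bond forms and a carbon-nitrogen bond breaks: this pattern the step shares with the other members of its class, steps that start from one molecule, all from a public data set, all recomputed alike. Of a structure only the changing bonds, and which of them have an atom in common, decide on membership; 10 non-hydrogen atoms is the largest member's size. The reactant is a single open-chain molecule with separated formal charges: N2 carries the positive charge and C6, a methylene end, carries the negative charge. N2 is bonded to three carbons. To C4 it has a double bond, and C4 bears one hydrogen and a methyl group. To C6 and to C8 it has single bonds. C8 is an imine carbon: its double bond goes to a nitrogen that carries one hydrogen, and its remaining substituent is a tertiary carbon bearing two methyl groups and a hydroxyl group. C6 and C8 are both bonded to N2 and have no bond to each other. In the step, C6-C8 forms as a new bond and C8-N2 breaks, which carries the imine carbon, with its substituents, from N2 to C6. At the saddle point, three of the four labelled atoms form a ring, and the other labelled atom lies outside it. The product is a neutral molecule with no separated charges: C6 is a methylene linking C8 and N2, C8 bears C6 where it bore N2, and N2 is bonded to two carbons, C6 and C4. Gas phase, electronic energies, barriers from the minimum at the reactant end of the path; the geometries come from B3LYP-D3(BJ)/def2-SVP. This step's barrier is 29.1 kcal/mol at B3LYP/def2-SVP and 29.6 kcal/mol at B3LYP-D3(BJ)/def2-SVP: it moves by +0.5 kcal/mol. The class's own record, 155 steps computed alike: a median move of +0.3 kcal/mol, eight of ten from -0.3 kcal/mol to +0.8 kcal/mol: this step lies inside that span. A small median move, +0.3 kcal/mol: the allowance is what to mind; for a next step of this class computed alike, add the class's median to its barrier at B3LYP/def2-SVP and allow 0.6 kcal/mol either way for the barrier at B3LYP-D3(BJ)/def2-SVP: the sum lay that near in eight of ten or more of the steps counted. Taken as it is, this step's barrier at B3LYP/def2-SVP misses the one at B3LYP-D3(BJ)/def2-SVP by 0.5 kcal/mol; the sum with the median, 29.4 kcal/mol, is 0.2 kcal/mol off, within the allowance. This step is one of the 155 steps counted.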